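I look at the drawing first: `CO/[C:9]([CH:6]=[CH2:1])=[CH:2]\CCC/[CH:3]=[CH:5]/Cl>>CO[C:9]1=[CH:6][CH2:1][C@@H:5](Cl)[C@@H:3]2CCC[C@H:2]12`. C9 carries the methoxy group. C5 carries the chlorine. C1 is a bare methylene end. A chain of three methylene groups links C2 to C3. The double bonds C1-C6 and C9-C2 make up the diene, and C5-C3 is the third double bond.

Two bonds form: C1-C5 and C2-C3. C1-C6 drops to a single bond. C9-C2 drops to a single bond. C5-C3 drops to a single bond. C6-C9 rises to a double bond. The product has a six-membered ring fused to a five-membered ring. The step drawn here, read from left to right, is an intramolecular Diels-Alder reaction. The ring fusion at the saddle point is cis.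

What should this cost? From the structures alone, one would expect the methoxy group to help the diene act as the donor partner. The forecaster thought the chlorine-bearing alkene a poor acceptor. The forecaster reasoned that the reactant must coil its chain before the bonds close, and that this reorganization would add to the cost. The forecaster reasoned that trading two pi bonds for two sigma bonds would release energy. It expected the cis ring fusion to give some of that back.

Now I fix my terms. The level is ωB97M-V/def2-TZVP//B3LYP-D3(BJ)/def2-SVP in the gas phase, the energies are given in electronic energy and a barrier is counted from the reactant at its lowest located minimum, unless something else is named. The calculation gives a barrier of 28.1 kcal/mol at ωB97M-V/def2-TZVP//B3LYP-D3(BJ)/def2-SVP in the gas phase, in electronic energy, above the reactant at its lowest located minimum. The blind forecast of 25.0 kcal/mol for the barrier in electronic energy above the reactant at its lowest located minimum at ωB97M-V/def2-TZVP//B3LYP-D3(BJ)/def2-SVP in the gas phase proved 3.1 kcal/mol too low.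

I go through the kinds of energy, one at a time. Zero-point energy brings a barrier of 28.7 kcal/mol at ωB97M-V/def2-TZVP//B3LYP-D3(BJ)/def2-SVP in the gas phase, in electronic energy with zero-point energy, above the reactant at its lowest located minimum. Enthalpy brings a barrier of 27.4 kcal/mol at ωB97M-V/def2-TZVP//B3LYP-D3(BJ)/def2-SVP in the gas phase, in enthalpy, above the reactant at its lowest located minimum. Harmonic free energy brings a barrier of 32.1 kcal/mol at ωB97M-V/def2-TZVP//B3LYP-D3(BJ)/def2-SVP in the gas phase, in free energy (harmonic, 1 atm), above the reactant at its lowest located minimum.

The treatment of low modes after Grimme gives each vibration an entropy between that of a harmonic oscillator and that of a free rotor, the softer the vibration the closer to the rotor, and it keeps zero-point energy and enthalpy harmonic. That treatment brings a barrier of 30.9 kcal/mol at ωB97M-V/def2-TZVP//B3LYP-D3(BJ)/def2-SVP in the gas phase, in free energy (low modes after Grimme, 1 M), above the reactant at its lowest located minimum.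

Now I change the method and keep the structures. Level after level on the same structures (the saddle point and the minima on both sides, from B3LYP-D3(BJ)/def2-SVP), the barrier in electronic energy above the reactant at its lowest located minimum in the gas phase reads 22.8 kcal/mol at B3LYP-D3(BJ)/def2-SVP, 25.8 kcal/mol at B3LYP-D3(BJ)/def2-TZVP, 25.9 kcal/mol at M06-2X/6-31G(d), 30.2 kcal/mol at ωB97X-D/def2-TZVP and 28.1 kcal/mol at ωB97M-V/def2-TZVP.

Two solvents come at the end. At B3LYP-D3(BJ)/def2-SVP, in electronic energy, the SMD (solvation model based on density) continuum model of acetonitrile in place of the gas phase moves the barrier, counted from the reactant at its lowest located minimum, by 0.1 kcal/mol: the two values count as about the same. I turn to the second solvent. There, at B3LYP-D3(BJ)/def2-SVP, in electronic energy, the SMD (solvation model based on density) continuum model of toluene in place of the gas phase moves the barrier, counted from the reactant at its lowest located minimum, by 0.1 kcal/mol: the two values count as about the same.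

So where does the step lead? The path ends at a reaction energy of -47.1 kcal/mol at ωB97M-V/def2-TZVP//B3LYP-D3(BJ)/def2-SVP in the gas phase, in electronic energy, between the minima at the two ends of the path. The blind forecast of -32.0 kcal/mol for the reaction energy in electronic energy between the reactant and the product, each at its lowest located minimum at ωB97M-V/def2-TZVP//B3LYP-D3(BJ)/def2-SVP in the gas phase proved 13.3 kcal/mol too high.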